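I start with what the forecaster had. It could see the structures and the bonds that change. It could see no number from the calculation. I look at the same drawing: `c1ccccc1N(CCC(O)=O)C(c1ccc2n3CC[N:1]([C@@H](c3nc2c1)Cc1ccc(/C(N)=N/[H])cc1)CCC[CH2:2][Br:6])=O>>C(CN(C(c1ccc2c(c1)nc1n2CC[N+:1]2([C@@H]1Cc1ccc(cc1)/C(=N/[H])N)[CH2:2]CCC2)=O)c1ccccc1)C(O)=O.[Br-:6]`.

In kind, the step is a cyclisation in which an amine drives out bromide from its own chain.

I read the structures first. N1 is a ring nitrogen with three bonds to carbon. A chain of four carbons hangs on it. C2 is the terminal carbon of that chain and bears Br6. N1-C2 forms. C2-Br6 breaks. The new ring has five members. The product carries a formal positive charge on N1, and bromide stands as a separate anion.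

Now the forecaster's thinking. The forecaster reasoned that a neutral molecule giving separated charges should pay a cost in the gas phase. Only the electrostatic attraction within the molecule should stabilise the developing ion pair. The forecaster thought the amine reasonably basic. It thought the electron-poor benzimidazole should reduce that donor power slightly. The forecaster judged C2 an accessible primary carbon and bromide a good leaving group. The forecaster expected five-membered ring closure to carry a small penalty. The chain should reach a nearly backside geometry. The forecaster then guessed a barrier from these points.

The forecaster pictured a late transition state. It reasoned that charge separation would be unfavourable in the gas phase. The forecaster argued that C2-Br6 should stretch strongly before the ion pair could feel enough attraction. The forecaster thought N1-C2 should be fairly short at the transition state. The ring constraint should favour a compact approach. It guessed one length for each bond on those grounds.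

I turn to the calculation.

A neural network potential named OrbMol v2 produced the energies and coordinates. The zero is the starting minimum, in gas-phase electronic energy.

The height comes first. The calculation yields a barrier that comes to 27.7 kcal/mol. The blind forecast of 25.0 kcal/mol for the barrier lies 2.7 kcal/mol under the calculated value. The barrier rests on one starting conformer.

Next comes a reaction energy of 5.8 kcal/mol from one end of the path to the other, the products staying together as an ion pair.

I take the bond that forms. The product has N1-C2 of length 1.52 Å at the end of the path. Against that I find N1-C2 at 2.01 Å in the transition structure. The forecast of 2.05 Å for N1-C2 is 0.04 Å longer than the calculated value.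

One definition is needed here: the bond orders are Wiberg's, by GFN2-xTB. The two changing bonds show N1-C2 with a bond order of 0.36 in the transition state, beside C2-Br6 with a bond order of 0.51.

I finish with the bond that breaks. The reactant has C2-Br6 at 1.96 Å at the start of the path. Against that I find a C2-Br6 separation of 2.58 Å in the transition structure. The forecast of 2.55 Å for C2-Br6 is 0.03 Å shorter than the calculated value. The potential imitates ωB97M-V with def2-TZVPD. The uphill reaction energy belongs to the gas phase. A polar solvent stabilises the ammonium and bromide ions, and there such a ring closure runs downhill.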